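Two formate esters are compared in this case, `C[C:8]([CH3:7])([O:1][CH:4]=[O:9])C(F)(F)F` and `CC(C)[C:8](C)([CH3:7])[O:1][CH:4]=[O:9]`. In both, the ester oxygen O1 sits on the tertiary carbon C8, which also bears two methyl groups, one of them C7. The third carbon group on C8 is trifluoromethyl in the first ester and isopropyl in the second. Nothing else differs between the two structures.

The step for the trifluoromethyl member is drawn as `C[C@:8](C(F)(F)F)([CH3:7])[O:1][CH:4]=[O:9]>>C[C:8](C(F)(F)F)=[CH2:7].[O:1]=[CH:4][OH:9]`. The isopropyl member has the same bond changes and ends in `[CH2:7]=[C:8](C)C(C)C` and formic acid. H7-C7 breaks, H7-O9 forms and C8-O1 breaks. C7-C8 rises to a double bond, O1-C4 rises to a double bond and C4-O9 drops to a single bond. The atoms H7, C7, C8, O1, C4 and O9 form a ring of six atoms at the transition state. The group that varies therefore stands directly on C8, an atom that loses a bond.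

From these structures the forecaster reasoned that C8-O1 would break ahead of the hydrogen transfer. C8 should then carry positive character at the transition state. The forecaster thought that an isopropyl group would stabilise such a centre and keep the barrier low. It argued that a trifluoromethyl group would withdraw electron density and destabilise the positive charge. The forecaster judged that the charge separation would be real but partial, which would limit the penalty. The forecaster expected the isopropyl member to have the lower barrier and estimated the size of the gap.

Barriers are counted from the reactant at its lowest located minimum; unless something else is named they are given in electronic energy, in the gas phase, at ωB97M-V/def2-TZVP//B3LYP-D3(BJ)/def2-SVP. On the direction of the effect, the blind forecast that the isopropyl member would have the lower barrier holds: the barrier in electronic energy above the reactant at its lowest located minimum at ωB97M-V/def2-TZVP//B3LYP-D3(BJ)/def2-SVP in the gas phase for the trifluoromethyl member, 50.8 kcal/mol, is higher than that for the isopropyl member, 43.0 kcal/mol. The blind forecast of 6.0 kcal/mol for the gap by which the isopropyl member would lie below the other, both barriers taken in electronic energy above the reactant at its lowest located minimum at ωB97M-V/def2-TZVP//B3LYP-D3(BJ)/def2-SVP in the gas phase, came out 1.8 kcal/mol too small, which counts as a hit. From one member to the other, the barrier in electronic energy above the reactant at its lowest located minimum at ωB97M-V/def2-TZVP//B3LYP-D3(BJ)/def2-SVP in the gas phase of the trifluoromethyl member lies 7.8 kcal/mol above that of the isopropyl member. The barrier in electronic energy above the reactant at its lowest located minimum at B3LYP-D3(BJ)/def2-SVP in the gas phase for the trifluoromethyl member, 45.7 kcal/mol, is higher than that for the isopropyl member, 38.7 kcal/mol.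

The two transition states come next. By bond order is meant the Wiberg bond order in the IAO basis, by charge the IAO charge, at B3LYP-D3(BJ)/def2-SVP. The bond to ask about at the start is C8-O1, which ends at the carbon bearing the varied group. For this bond, the share of its change in bond order that C8-O1 has made at the transition state of the trifluoromethyl member, 65%, is smaller than that at the transition state of the isopropyl member, 74%. The hydrogen in transit leaves C7 and arrives at O9. On the carbon side, the share of its change in bond order that H7-C7 has made at the transition state of the trifluoromethyl member, 53%, is larger than that at the transition state of the isopropyl member, 46%. On the oxygen side, the share of its change in bond order that H7-O9 has made at the transition state of the isopropyl member, 39%, is smaller than that at the transition state of the trifluoromethyl member, 46%. At the transition state of the isopropyl member, C8-O1 is further along than H7-O9, and likewise C8-O1 is further along than H7-C7 at the transition state of the isopropyl member. Along the path, the transition state is central in both members.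

The charges on the reacting atoms offer a further contrast between the two saddle points. At the carbon bearing the varied group, the charge on C8 at the transition state of the isopropyl member, 0.28 e, is more positive than that at the transition state of the trifluoromethyl member, 0.20 e. At the carbonyl oxygen that receives H7, the charge on O9 at the transition state of the trifluoromethyl member, -0.45 e, is more positive than that at the transition state of the isopropyl member, -0.49 e. For the migrating hydrogen and its source, the two members are about the same in the charge on H7 and the charge on C7, all at the transition state. Where the step ends, the reaction energy in electronic energy between the separate, relaxed molecules of the two sides at ωB97M-V/def2-TZVP//B3LYP-D3(BJ)/def2-SVP in the gas phase for the isopropyl member, 18.4 kcal/mol, and that for the trifluoromethyl member, 17.5 kcal/mol, are about the same. At the ester oxygen that leaves C8, the charge on O1 at the transition state of the trifluoromethyl member, -0.47 e, is more positive than that at the transition state of the isopropyl member, -0.53 e.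

Does the charge on O1 go along with the barrier in this pair?

In this pair the lower barrier in electronic energy above the reactant at its lowest located minimum at ωB97M-V/def2-TZVP//B3LYP-D3(BJ)/def2-SVP in the gas phase goes with the more negative charge on O1 at the transition state.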